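`C[CH:4]=[O:5].C=[C:9]=[C:6]=N`

Which bonds change when acetaldehyde meets the cumulated chain that ends in an imine nitrogen?

The ring in which the bonds change holds four atoms at the saddle point, C4, O5, C6 and C9, and the reaction as drawn is `C[CH:4]=[O:5].C=[C:9]=[C:6]=N>>[H]/N=[C:6]1\[O:5][CH:4](C)[C:9]1=C`. In this step, as in every member of its class, a carbon-carbon bond forms, a carbon-oxygen bond forms, a carbon-carbon double bond becomes a single bond and a carbon-oxygen double bond becomes a single bond; the members are steps that start from two molecules, all from a public data set and recomputed here. Membership goes by the changing bonds and by which of them share an atom, not by what else the molecules bear; the largest member has 10 non-hydrogen atoms.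

Take the aldehyde, acetaldehyde, with its carbonyl carbon C4 bearing a methyl group and one hydrogen and joined to O5 by a double bond. The other molecule is a chain of three carbons and a nitrogen, all linked by double bonds: a methylene end on C9, then C9 joined to C6, then C6 joined to a nitrogen that bears one hydrogen. Two bonds form, C4-C9 and O5-C6. In the same step C6-C9 drops to a single bond, and C4-O5 drops to a single bond. What is new in the product is a four-membered ring with one oxygen. C4 now bears its methyl group and hydrogen beside O5 and C9, C9 bears the methylene group by a double bond, and C6 bears O5, C9 and the imine nitrogen.

In this class two molecules meet at the saddle point; level, geometries and harmonic frequencies: B3LYP-D3(BJ)/def2-SVP, gas phase; both barriers count from the separated molecules. No vibration is ever at rest; what all of them keep at absolute zero is the zero-point energy, and its change enters the barrier. A correction of +1.3 kcal/mol leads from this step's barrier of 23.6 kcal/mol in electronic energy to 24.9 kcal/mol with zero-point energy. 181 steps counted for the class: a median correction of +1.0 kcal/mol, four in five between +0.1 kcal/mol and +2.0 kcal/mol; this step's correction lies inside that range. To estimate a further step of this class, add 1.0 kcal/mol to its electronic barrier and expect to be within 1.0 kcal/mol, as for at least four in five counted steps. Applied here the rule yields 24.6 kcal/mol, the calculation 24.9 kcal/mol; that leaves 0.3 kcal/mol, which is inside the margin.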